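Start with the groups at the reacting atoms in `N[O:7][CH3:3].C/[CH:1]=[CH:8]\N>>C[CH:1]([CH:8](N)[O:7]N)[CH3:3]`: O7 carries an amino group and the methyl carbon C3, C1 carries a methyl group, and C8 carries an amino group. Sorted by what happens to the bonds, this step stands with steps that start from two molecules, from a public data set, recomputed alike, in which likewise a carbon-carbon bond forms, a carbon-oxygen bond forms, a carbon-oxygen bond breaks and a carbon-carbon double bond becomes a single bond. The sorting looks at the changing bonds and at which of them share an atom, at nothing beyond in the molecules; the members hold up to 10 non-hydrogen atoms.

What are you looking at on the left of the arrow? One molecule is methoxyamine, a chain of nitrogen, O7 and C3, in which C3 bears three hydrogens. The other is an enamine: C1 and C8 share a double bond, each of them bears one hydrogen, and the methyl group on C1 and the amino group on C8 stand on the same side of that double bond. Which bonds change? The C3-O7 bond breaks, and the methyl carbon C3 ends up on C1 through a new bond, C3-C1. O7 ends up on C8 through a new bond, O7-C8. The C8-C1 bond drops to a single bond. And at the saddle point? There C1, C8, O7 and C3 make up a ring of four atoms. What is new in the product? C1 now bears two methyl groups, and C8 now bears an aminooxy group beside its amino group.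

Gas phase, electronic energies, barriers from the separated molecules; the geometries come from B3LYP-D3(BJ)/def2-SVP. From B3LYP-D3(BJ)/def2-SVP to ωB97M-V/def2-TZVP this step's barrier goes from 66.3 kcal/mol to 74.7 kcal/mol: by +8.4 kcal/mol. The class's own record, 179 steps computed alike: a median move of +5.3 kcal/mol, eight of ten from +2.7 kcal/mol to +9.2 kcal/mol: this step lies inside that span. The barrier at ωB97M-V/def2-TZVP of a next step computed alike is estimated by its barrier at B3LYP-D3(BJ)/def2-SVP with the class's median added, give or take 3.9 kcal/mol: the sum lay that near in eight of ten or more of the steps counted. Taken as it is, this step's barrier at B3LYP-D3(BJ)/def2-SVP misses the one at ωB97M-V/def2-TZVP by 8.4 kcal/mol; the class's median added gives a sum of 71.6 kcal/mol, 3.1 kcal/mol away: within the allowance. This step is one of the 179 steps counted.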